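`O=[C:2]=[CH:3]Cl.C[C:7]1=[CH:9]C1>>C[C@:7]12C[C@H:9]1[C@H:3](Cl)[C:2]2=O`

`O=[C:2]=[CH:3]F.C[C:7]1=[CH:9]C1>>C[C@:7]12C[C@H:9]1[C@H:3](F)[C:2]2=O`

Taken from left to right as drawn, each of the two reactions is a [2+2] cycloaddition of a ketene with an alkene to a cyclobutanone.

The chloro member and the fluoro member have the same partner on the left-hand side, `C[C:7]1=[CH:9]C1`: a three-membered ring with a double bond C7-C9 and a methyl group on C7. Opposite it stands a ketene, `O=[C:2]=[CH:3]Cl` in the chloro member and `O=[C:2]=[CH:3]F` in the fluoro member, whose C2 bears the oxygen and whose C3 bears a hydrogen and the halogen. The right-hand side is one molecule in each case, `C[C@:7]12C[C@H:9]1[C@H:3](Cl)[C:2]2=O` for the chloro member and `C[C@:7]12C[C@H:9]1[C@H:3](F)[C:2]2=O` for the fluoro member. It has two bonds that the left-hand side has not, C3-C9 and C2-C7. C3-C2 drops to a single bond, and C7-C9 drops to a single bond. A four-membered ketone ring shares an edge with the three-membered ring. The one group that differs is the chloro group of the chloro member and the fluoro group of the fluoro member. On both sides it sits on C3, an atom whose bonds change.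

The structures of reactants and products were optimised once, at B3LYP-D3(BJ)/def2-SVP, and their harmonic frequencies come from that level too; the four reaction energies are computed at B3LYP-D3(BJ)/def2-SVP for the gas phase; reaction energies are ranked with their signs, the more negative being the lower, and not ranked at 1.0 kcal/mol or less apart; both reaction energies are defined alike: the difference between the separate, relaxed molecules of the two sides, with the left-hand side subtracted; in the free energies the temperature is 298.15 K and each molecule is an ideal gas at 1 atm; a product that is one molecule has less free motion than the two reactants had, and only the free energy counts that loss of entropy. The chloro member has a reaction energy of -58.4 kcal/mol in electronic energy, the fluoro member one of -65.0 kcal/mol: the fluoro member is lower in reaction energy by 6.6 kcal/mol. In free energy the chloro member shows a reaction energy of -40.5 kcal/mol, the fluoro member one of -46.9 kcal/mol: the fluoro member is lower in reaction energy by 6.4 kcal/mol. The difference, the fluoro member's reaction energy less the chloro member's, is itself a reaction energy: that of a formal exchange, the fluoro member's reaction run forwards and the chloro member's run backwards. From electronic energy to free energy, +17.9 kcal/mol is the shift of the chloro member's reaction energy and +18.1 kcal/mol that of the fluoro member's; that takes the difference from -6.6 kcal/mol to -6.4 kcal/mol: a change of 0.2 kcal/mol. For this class the count runs over 40 pairs, which draw on 53 reactions: one reaction energy shifts by 17.0 kcal/mol and a pair's difference by 0.4 kcal/mol (median sizes); in eight pairs out of ten the difference changes by 0.6 kcal/mol at most; for the 36 pairs that can be ranked in electronic energy, the ranking in free energy is the same in 35, reversed in none and too close to call in 1; this pair is one of the pairs counted for the class. On a further pair from this class, the difference in free energy can be put equal to the one in electronic energy, a rule that is off by 0.6 kcal/mol or less eight times out of ten; the ranking is kept in 35 of 36 ranked pairs; one reaction energy alone shifts by 17.0 kcal/mol in the median, at least double the 0.4 kcal/mol of a difference; what is measured is the change of the kind of energy, not the error of the harmonic treatment. In this pair the difference changes by 0.2 kcal/mol, within the rule's 0.6 kcal/mol; and the fluoro member keeps the lower reaction energy from electronic energy to free energy.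

How often such an estimate holds was counted on some computed cases of the class; for further cases it may hold less often.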